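The drawing to read is `FC(F)/[CH:7]=[CH:9]/[CH2:3][B:4]1OCCO1>>FC(F)[C@H:7]([CH:9]=[CH2:3])[B:4]1OCCO1`. On the left, C3 is a methylene carbon that carries B4, and B4 is held in a ring with two oxygens. C9 stands next to C3 and is double-bonded to C7, and C7 carries the difluoromethyl group. On the right, B4 sits on C7 beside that same group, and C9 and C3 make up a vinyl group. So B4-C7 forms and B4-C3 breaks. C3-C9 rises to a double bond, and C9-C7 drops to a single bond.

The step drawn here, read from left to right, is a 1,3-borotropic shift of an allylboron compound.

The forecaster reasoned that lone pairs on the two ring oxygens would feed the empty boron orbital, which would make boron a reluctant electrophile toward the alkene. Moving the boron should then cost part of that oxygen stabilisation. The forecaster argued that the difluoromethyl group would thin the electron density at the carbon under attack, and it reasoned that this would push the barrier slightly up. Losing alkene substitution should cost energy on the product side, and the forecaster mistakenly held that boron on the more substituted carbon should pay a little of it back, whereas boron normally prefers the less substituted carbon. The forecaster judged that the difluoromethyl group on the same carbon as boron would give nothing back, and it expected the product to lie above the reactant.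

Unless something else is named, an energy here is an electronic energy at ωB97M-V/def2-TZVP on geometries from B3LYP-D3(BJ)/def2-SVP in the gas phase, and a barrier is counted from the reactant at its lowest located minimum. For the step as drawn, the calculation arrives at a 41.6 kcal/mol barrier in electronic energy above the reactant at its lowest located minimum at ωB97M-V/def2-TZVP//B3LYP-D3(BJ)/def2-SVP in the gas phase. The blind forecast of 37.0 kcal/mol for the barrier in electronic energy above the reactant at its lowest located minimum at ωB97M-V/def2-TZVP//B3LYP-D3(BJ)/def2-SVP in the gas phase lies 4.6 kcal/mol under the calculated value.

Now for the other kinds of energy a chemist might quote. Zero-point energy is the vibrational energy a molecule keeps even at absolute zero. With that term included, the step has a 40.6 kcal/mol barrier in electronic energy with zero-point energy above the reactant at its lowest located minimum at ωB97M-V/def2-TZVP//B3LYP-D3(BJ)/def2-SVP in the gas phase. Going from electronic energy to electronic energy with zero-point energy at B3LYP-D3(BJ)/def2-SVP in the gas phase moves the barrier, counted from the reactant at its lowest located minimum, by 1.0 kcal/mol, which counts as about the same. Turning to enthalpy, the step shows a 40.0 kcal/mol barrier in enthalpy above the reactant at its lowest located minimum at ωB97M-V/def2-TZVP//B3LYP-D3(BJ)/def2-SVP in the gas phase. In free energy, the saddle point stands at a 43.6 kcal/mol barrier in free energy (harmonic, 1 atm) above the reactant at its lowest located minimum at ωB97M-V/def2-TZVP//B3LYP-D3(BJ)/def2-SVP in the gas phase. Going from electronic energy to free energy (harmonic, 1 atm) at B3LYP-D3(BJ)/def2-SVP in the gas phase raises the barrier, counted from the reactant at its lowest located minimum, by 2.0 kcal/mol. Handling the low modes separately brings us to a 42.2 kcal/mol barrier in free energy (low modes after Grimme, 1 atm) above the reactant at its lowest located minimum at ωB97M-V/def2-TZVP//B3LYP-D3(BJ)/def2-SVP in the gas phase. The standard state comes next, and here the harmonic treatment has a 43.6 kcal/mol barrier in free energy (harmonic, 1 M) above the reactant at its lowest located minimum at ωB97M-V/def2-TZVP//B3LYP-D3(BJ)/def2-SVP in the gas phase. Beside it stands a 42.2 kcal/mol barrier in free energy (low modes after Grimme, 1 M) above the reactant at its lowest located minimum at ωB97M-V/def2-TZVP//B3LYP-D3(BJ)/def2-SVP in the gas phase.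

Where does the count begin? The minimum at the reactant end of the path is a starting point of its own, and from there the calculation has a 41.6 kcal/mol barrier in electronic energy above the minimum at the reactant end of the path at ωB97M-V/def2-TZVP//B3LYP-D3(BJ)/def2-SVP in the gas phase.

Now for where the step leads. The path has a reaction energy in electronic energy between the minima at the two ends of the path at ωB97M-V/def2-TZVP//B3LYP-D3(BJ)/def2-SVP in the gas phase that comes to 1.9 kcal/mol. The path also shows a reaction energy in electronic energy between the minima at the two ends of the path at B3LYP-D3(BJ)/def2-SVP in the gas phase that comes to 1.1 kcal/mol. The molecules show a reaction energy in electronic energy between the separate, relaxed molecules of the two sides at ωB97M-V/def2-TZVP//B3LYP-D3(BJ)/def2-SVP in the gas phase that comes to 1.3 kcal/mol. The blind forecast of 2.5 kcal/mol for the reaction energy in electronic energy between the separate, relaxed molecules of the two sides at ωB97M-V/def2-TZVP//B3LYP-D3(BJ)/def2-SVP in the gas phase lies 1.2 kcal/mol over the calculated value and counts as a hit.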